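`CO[C:1]1=[CH:2][CH2:3][O:4][C:7](=O)[CH2:8]1`

The bonds C8-C7 and C3-O4 are the ones in question in `CO[C:1]1=[CH:2][CH2:3][O:4][C:7](=O)[CH2:8]1>>CO[C:1]([CH:2]=[CH2:3])=[CH2:8].O=[C:7]=[O:4]`: which have to be made, and which broken?

As drawn, from left to right, this step is a retro-hetero-Diels-Alder loss of carbon dioxide from a 3,6-dihydro-2-pyranone to a diene.

Both bonds break, C8-C7 and C3-O4, and the products bond no pair of atoms that was unbonded in the reactant.

What is each molecule? The reactant is a six-membered ring of five carbons and one oxygen, O4. C1 and C2 share the ring double bond, and C7, bonded to O4, is the carbonyl carbon. The diene is the four-carbon chain C8, C1, C2, C3. Carbon dioxide holds C7, O4 and the carbonyl oxygen.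

What becomes of the bonds that remain? C8-C1, C2-C3 and O4-C7 each rise to a double bond, and C1-C2 drops to a single bond.

What sits at the reacting atoms? C1 carries a methoxy group, C2 one hydrogen, and C3 and C8 two hydrogens each.

Every structure stays as optimised in the gas phase; a solvent model changes the energy alone; a barrier is counted from the reactant at its lowest located minimum; all barriers rest on electronic energies from B3LYP-D3(BJ)/def2-SVP.

For this step a barrier of 33.4 kcal/mol in the gas phase stands beside one of 28.7 kcal/mol in a conductor-like polarizable continuum model of acetonitrile, a shift of -4.7 kcal/mol with the change of medium.

Taking the 493 counted steps of the class together, the median of the shifts is -2.4 kcal/mol, and -4.2 kcal/mol to -0.8 kcal/mol is the span of eight in ten; this step belongs to those counted and lies below that span.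

If a further step of this class is in question, the barrier in the conductor-like model of acetonitrile is estimated as the one in the gas phase less 2.4 kcal/mol; the margin that goes with the estimate is 1.8 kcal/mol, the span's greatest distance from the median; the margin takes up the spread of the shift: how near a continuum model comes to a real solvent is another matter; at 1.8 kcal/mol the margin is over half of the median's 2.4 kcal/mol: the rule says which way the barrier shifts rather than how far.

Carried out on this step, the rule gives 33.4 kcal/mol less 2.4 kcal/mol, that is 31.0 kcal/mol, and the calculation in the conductor-like model of acetonitrile has 28.7 kcal/mol, a distance of 2.3 kcal/mol, outside the margin; without the 2.4 kcal/mol of the rule the gap is 4.7 kcal/mol.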